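In `O=[C:2]1[CH2:1][CH:8]=[CH:9][C@H:3](c2ccc(C(F)(F)F)cc2)[O:7]1>>O=[C:2]=[O:7].FC(F)(F)c1ccc(/[CH:3]=[CH:9]\[CH:8]=[CH2:1])cc1`, the bonds that have to be broken are C1-C2 and C3-O7, and no bond forms between atoms that are apart in the reactant. The step drawn here, read from left to right, is a retro-hetero-Diels-Alder loss of carbon dioxide from a 3,6-dihydro-2-pyranone to a diene. The reactant `O=[C:2]1[CH2:1][CH:8]=[CH:9][C@H:3](c2ccc(C(F)(F)F)cc2)[O:7]1` is a six-membered ring of O7, C2, C1, C8, C9 and C3, closed through the ester linkage between C2 and O7. C2 is the carbonyl carbon: it bears an exocyclic oxygen, the ring oxygen O7 and the methylene carbon C1. C1 carries two hydrogens and links C2 to C8. C8 and C9 each carry one hydrogen and share the ring's one carbon-carbon double bond. C3, the one stereocentre of the reactant, bears a hydrogen, O7, C9 and a phenyl ring with a trifluoromethyl group para to the point of attachment. That aryl group is the one substituent on the ring beyond the carbonyl oxygen, and it stands on a reacting atom; C1, C8 and C9 carry hydrogen alone.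

With C1-C2 and C3-O7 broken, C2 leaves the ring bearing its two oxygens, and O7-C2 rises to a double bond in carbon dioxide, `O=C=O`. The four carbons C1, C8, C9 and C3 remain as an open chain, `[CH2:1]=[CH:8]/[CH:9]=[CH:3]\c1ccc(C(F)(F)F)cc1`: C1-C8 rises to a double bond, C8-C9 drops to a single bond, and C9-C3 rises to a double bond. C1 is now a methylene end, and C3 bears its hydrogen and the aryl group, drawn cis to C8 across C9-C3.

The geometries come from B3LYP-D3(BJ)/def2-SVP; the barriers, electronic energies in the gas phase, count from the reactant at its lowest located minimum. At M06-2X/def2-TZVP this step's barrier is 46.5 kcal/mol, at ωB97M-V/def2-TZVP 45.9 kcal/mol: a move by -0.6 kcal/mol. Over 476 steps of the class, computed alike, that change has a median of -1.4 kcal/mol; its middle eight tenths run from -1.8 kcal/mol to -0.9 kcal/mol: this step lies over the upper end of that span. The barrier at M06-2X/def2-TZVP with the class's median added came within 0.5 kcal/mol of the barrier at ωB97M-V/def2-TZVP in eight of ten or more of these steps: allow for as much on a next step of the class. For this step the sum is 45.1 kcal/mol and the barrier at ωB97M-V/def2-TZVP 45.9 kcal/mol: 0.8 kcal/mol apart, outside the allowance.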